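`Clc1ccc([C:6]2=[C:9](Cl)[C:4](=[O:10])[C:3](=[O:1])[O:8]2)cc1>>[O+:1]#[C-:3].Clc1ccc([C:6](=[O:8])[C:9](Cl)=[C:4]=[O:10])cc1`

`CC(C)[C:6]1=[C:9](Cl)[C:4](=[O:10])[C:3](=[O:1])[O:8]1>>CC(C)[C:6]([C:9](Cl)=[C:4]=[O:10])=[O:8].[C-:3]#[O+:1]`

Each of the two reactions drawn here, read from left to right, is a loss of carbon monoxide from a furan-2,3-dione to an alpha-oxoketene.

The 4-chlorophenyl member and the isopropyl member share the same core. Each starting material is a five-membered ring with one oxygen in it, two carbonyl groups side by side, and a carbon-carbon double bond with a chlorine on it. By the labels, O8 is the ring oxygen, joined to C3 and C6. C3 carries O1, C4 carries O10, and these two carbonyl carbons are joined to each other. C6 is double-bonded to C9, and C9 bears the chlorine and is joined to C4.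

Two bonds break, O8-C3 and C3-C4, and no bond forms between atoms that were apart. C3 leaves with O1 as carbon monoxide, and C3-O1 rises to a triple bond. In the open chain that remains, O8-C6 rises to a double bond, C9-C6 drops to a single bond and C4-C9 rises to a double bond. That chain has a ketone at C6, with O8 as its oxygen, joined to a ketene made up of C9, C4 and O10, and C9 still bears its chlorine.

The one change is the group on C6. The 4-chlorophenyl member has a benzene ring there, with a chlorine para to the point of attachment; the isopropyl member has a branched three-carbon group. C6 breaks no bond and makes none, and it is the direct neighbour of O8, one end of the breaking O8-C3 bond.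

The two barriers have the same kind of zero: the reactant at its lowest located minimum; one set of geometries, from B3LYP-D3(BJ)/def2-SVP, serves both levels; the barriers are given in electronic energy, in the gas phase; a gap is called only where it is larger than 1.0 kcal/mol.

At B3LYP-D3(BJ)/def2-SVP the calculation gives 35.3 kcal/mol for the 4-chlorophenyl member and 30.7 kcal/mol for the isopropyl member: the isopropyl member has the lower barrier, by 4.6 kcal/mol.

At ωB97M-V/def2-TZVP, the 4-chlorophenyl member has a barrier of 32.9 kcal/mol and the isopropyl member one of 31.0 kcal/mol; the isopropyl member's is the lower by 1.9 kcal/mol.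

From B3LYP-D3(BJ)/def2-SVP to ωB97M-V/def2-TZVP the 4-chlorophenyl member's barrier moves by -2.4 kcal/mol and the isopropyl member's by +0.3 kcal/mol; with its sign, as the isopropyl member's barrier less the 4-chlorophenyl member's, the gap reads -4.6 kcal/mol and then -1.9 kcal/mol: a move of 2.7 kcal/mol.

Across 345 counted pairs of 238 reactions in this class, the same change of level moves a barrier by 0.7 kcal/mol in the median and a pair's gap by 0.5 kcal/mol, sizes without sign; eight of ten gaps move by 1.9 kcal/mol or less; counted over the 196 pairs whose gap is called at B3LYP-D3(BJ)/def2-SVP: the same order at ωB97M-V/def2-TZVP in 171, the other order in 2, too close to call in 23; this pair is among those counted.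

Should a further pair of this class come up, the gap at B3LYP-D3(BJ)/def2-SVP carries over to ωB97M-V/def2-TZVP as it is, within 1.9 kcal/mol in eight cases of ten; the barriers themselves move somewhat further: 0.7 kcal/mol in the median against 0.5 kcal/mol, less than twice as far; how true either level is lies outside these numbers.

Worked on this pair: a move of 2.7 kcal/mol, beyond the allowance of 1.9 kcal/mol; and the order stands: the lower barrier is the isopropyl member's at B3LYP-D3(BJ)/def2-SVP and at ωB97M-V/def2-TZVP.

How often such an estimate holds was counted on some computed cases of the class; for further cases it may hold less often.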